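`COC(=O)C[N+:3](=[CH2:1])[O-:7].C[C:6](C)=[CH2:9]`

Two bonds have to form, C1-C6 and O7-C9, and I read them off `COC(=O)C[N+:3](=[CH2:1])[O-:7].C[C:6](C)=[CH2:9]>>COC(=O)C[N:3]1[CH2:1][C:6](C)(C)[CH2:9][O:7]1`. C1-N3 drops to a single bond. C6-C9 drops to a single bond. Now I check the ends. C1 is the methylene end on N3. O7 is the oxygen on N3, with a formal negative charge against the formal positive charge on N3. N3 also carries the methylene group that leads to the ester group. In the other molecule, C6 bears two methyl groups and C9 is the methylene end. So C1 joins the carbon with the methyl groups, and O7 joins the methylene end. I commit to that connectivity, and I trace the ring in the product: N3, C1, C6, C9, O7, then back to N3. That makes a five-membered ring, and the formal charges are gone.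

The step drawn here, read from left to right, is a 1,3-dipolar cycloaddition of a nitrone to an alkene.

The calculation locates the saddle point of this step and the minima on both sides at B3LYP-D3(BJ)/def2-SVP in the gas phase. At that saddle point the reacting atoms form a ring of five atoms. Every other level I use is a single point on those geometries. Three questions are open. How high is the barrier? What energy separates the two sides? How far does each number differ from level to level?

The setting, unless another is named: electronic energy, B3LYP-D3(BJ)/def2-SVP, the gas phase, with a barrier measured from the separated molecules. The calculation finds a barrier that comes to 10.6 kcal/mol in electronic energy above the separated molecules at B3LYP-D3(BJ)/def2-SVP in the gas phase. For the step as a whole I write down a reaction energy of -32.4 kcal/mol in electronic energy between the separate, relaxed molecules of the two sides at B3LYP-D3(BJ)/def2-SVP in the gas phase. These two numbers are my reference for each shift.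

Next I take the first of the other levels, on those same geometries. It yields a barrier that comes to 15.7 kcal/mol in electronic energy above the separated molecules at B3LYP-D3(BJ)/def2-TZVP//B3LYP-D3(BJ)/def2-SVP in the gas phase. For the whole step it yields a reaction energy of -24.4 kcal/mol in electronic energy between the separate, relaxed molecules of the two sides at B3LYP-D3(BJ)/def2-TZVP//B3LYP-D3(BJ)/def2-SVP in the gas phase. Now the shift. From B3LYP-D3(BJ)/def2-SVP to B3LYP-D3(BJ)/def2-TZVP//B3LYP-D3(BJ)/def2-SVP the barrier, counted from the separated molecules, rises by 5.1 kcal/mol; both barriers are in electronic energy in the gas phase.

I note that and turn to the second of them, again on those geometries. Here I read a barrier that comes to 18.2 kcal/mol in electronic energy above the separated molecules at B3LYP/6-31G(d)//B3LYP-D3(BJ)/def2-SVP in the gas phase. Across the whole step I read a reaction energy of -26.5 kcal/mol in electronic energy between the separate, relaxed molecules of the two sides at B3LYP/6-31G(d)//B3LYP-D3(BJ)/def2-SVP in the gas phase. Again the shift. From B3LYP-D3(BJ)/def2-SVP to B3LYP/6-31G(d)//B3LYP-D3(BJ)/def2-SVP the barrier, counted from the separated molecules, rises by 7.6 kcal/mol; both barriers are in electronic energy in the gas phase.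

One level remains, and I treat it the same way. On those geometries it brings a barrier that comes to 12.2 kcal/mol in electronic energy above the separated molecules at M06-2X/6-31G(d)//B3LYP-D3(BJ)/def2-SVP in the gas phase. For the two sides it brings a reaction energy of -42.9 kcal/mol in electronic energy between the separate, relaxed molecules of the two sides at M06-2X/6-31G(d)//B3LYP-D3(BJ)/def2-SVP in the gas phase. The last shift closes my list. From B3LYP-D3(BJ)/def2-SVP to M06-2X/6-31G(d)//B3LYP-D3(BJ)/def2-SVP the barrier, counted from the separated molecules, rises by 1.6 kcal/mol; both barriers are in electronic energy in the gas phase. Outside that comparison, ωB97M-V/def2-TZVP, which benchmarks usually find more accurate, gives this step a barrier of 16.4 kcal/mol and a reaction energy of -35.3 kcal/mol on the same geometries.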